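The same two molecules, `Brc1ccc([C:8]#[N+:5][S-:1])cc1` and `CC(C)(C)[C:4]#[CH:6]`, stand at the start of both paths, and what differs is which end meets which. In the first molecule a bromophenyl ring sits on C8, C8 is triple-bonded to N5, and N5 is bonded to S1; the formal charges are plus on N5 and minus on S1. The chain of these three atoms has two ends, C8 and S1. In the second molecule C4 carries the tert-butyl group, C6 carries hydrogen, and the two are joined by a triple bond. Each end of the chain bonds to one alkyne carbon, and there are two ways to pair them. On the substituted carbon at carbon path, C8-C4 forms and S1-C6 forms, which places the tert-butyl group beside the bromophenyl ring: `Brc1ccc([C:8]#[N+:5][S-:1])cc1.CC(C)(C)[C:4]#[CH:6]>>CC(C)(C)[c:4]1[c:8](-c2ccc(Br)cc2)[n:5][s:1][cH:6]1`. On the substituted carbon at sulfur path, C8-C6 forms and S1-C4 forms, which places the tert-butyl group on the ring carbon next to sulfur: `Brc1ccc([C:8]#[N+:5][S-:1])cc1.CC(C)(C)[C:4]#[CH:6]>>CC(C)(C)[c:4]1[s:1][n:5][c:8](-c2ccc(Br)cc2)[cH:6]1`. Each product, `CC(C)(C)[c:4]1[cH:6][s:1][n:5][c:8]1-c1ccc(Br)cc1` on one side and `CC(C)(C)[c:4]1[cH:6][c:8](-c2ccc(Br)cc2)[n:5][s:1]1` on the other, is a five-membered ring of sulfur, nitrogen and three carbons. On either path N5 stays bonded to both C8 and S1, and the bromophenyl ring stays on C8. In both, C8-N5 and C4-C6, triple bonds as drawn at the start, end up as ring bonds. Two questions are open. Which pairing has the lower barrier? And what distinguishes the two transition states in their bonds and charges?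

For the transition states, the charges are IAO charges and the bond orders are of Wiberg's kind, in the IAO basis, at B3LYP-D3(BJ)/def2-SVP. On the progress of the bond changes, the transition state is early in both paths. S1-C6 and C8-C4 are about equally far along at the transition state of the substituted carbon at carbon path. Setting the two paths beside each other, the two paths are about the same in the mean share of their change in bond order that the two forming bonds have made and the synchronicity, all at the transition state.

The energies come next: how high is each barrier? The level is ωB97M-V/def2-TZVP//B3LYP-D3(BJ)/def2-SVP in the gas phase and the energies are given in electronic energy, unless something else is named; a barrier is counted from the separated molecules. From the common start, going from the substituted carbon at carbon path to the substituted carbon at sulfur path lowers the barrier in electronic energy above the separated molecules at ωB97M-V/def2-TZVP//B3LYP-D3(BJ)/def2-SVP in the gas phase by 4.6 kcal/mol, from 15.7 kcal/mol to 11.1 kcal/mol. For the fork as a whole, the substituted carbon at sulfur path is favoured over the substituted carbon at carbon path, of the paths computed. The fork also ends in two different rings: the reaction energy in electronic energy between the separate, relaxed molecules of the two sides at ωB97M-V/def2-TZVP//B3LYP-D3(BJ)/def2-SVP in the gas phase on the substituted carbon at carbon path, -81.9 kcal/mol, is higher than that on the substituted carbon at sulfur path, -87.3 kcal/mol. A second pair of barrier values comes with the geometries: the barrier in electronic energy above the separated molecules at B3LYP-D3(BJ)/def2-SVP in the gas phase on the substituted carbon at sulfur path, 6.4 kcal/mol, is lower than that on the substituted carbon at carbon path, 12.3 kcal/mol.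

The remaining question concerns the reacting atoms at the two transition states. At C8, the end of the chain that bears the bromophenyl ring, the charge on C8 at the transition state of the substituted carbon at carbon path, 0.09 e, is more negative than that at the transition state of the substituted carbon at sulfur path, 0.12 e. Each path has its own charges on the alkyne carbons: the substituted carbon at carbon path shows a charge of -0.09 e on C4 at the transition state of the substituted carbon at carbon path and a charge of -0.23 e on C6. The substituted carbon at sulfur path shows a charge of -0.27 e on C6 at the transition state of the substituted carbon at sulfur path and a charge of 0.00 e on C4. At the other end of the chain, the charge on S1 at the transition state of the substituted carbon at carbon path, 0.08 e, is more positive than that at the transition state of the substituted carbon at sulfur path, 0.00 e. Does the charge on S1 at the transition state go along with the barrier here?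

In this pair the lower barrier in electronic energy above the separated molecules at ωB97M-V/def2-TZVP//B3LYP-D3(BJ)/def2-SVP in the gas phase goes with the less positive charge on S1 at the transition state.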